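`[CH2:9]=[O+:7][O-:6].C1CC1[CH:1]=[CH2:5]>>C1CC1[C@H:1]1[O:6][O:7][CH2:9][CH2:5]1`

`[CH2:9]=[O+:7][O-:6].c1csc([CH:1]=[CH2:5])c1>>c1csc([C@@H:1]2[O:6][O:7][CH2:9][CH2:5]2)c1`

The two reactions shown share their class: either one, taken from left to right as drawn, is a 1,3-dipolar cycloaddition of a carbonyl oxide to an alkene.

Both the cyclopropyl member and the 2-thienyl member start from the same carbonyl oxide, `[CH2:9]=[O+:7][O-:6]`. Its methylene carbon C9 is double-bonded to O7, which carries the positive formal charge, and O7 is bonded to O6, which carries the negative one. The other molecule on each left-hand side is an alkene, with C1 double-bonded to the methylene end C5. Each right-hand side holds a single molecule, a five-membered ring running C1, O6, O7, C9, C5 and back to C1. Two bonds are new, the same two in both members: C9-C5 forms and O6-C1 forms. C9-O7 drops to a single bond, and so does C5-C1. Both formal charges are gone on the right. The one group that is changed is the substituent on C1: a cyclopropyl group in the cyclopropyl member, a 2-thienyl group in the 2-thienyl member. It sits directly on an atom whose bonds change. On the left that atom is the alkene carbon C1; on the right C1 is the ring carbon bonded to O6 and C5.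

Right-hand side less left-hand side, taken between the separate, relaxed molecules of the two sides: that is either member's reaction energy; the four numbers rest on the structures optimised at B3LYP-D3(BJ)/def2-SVP, on which the harmonic frequencies are computed at the same level; two reaction energies within 1.0 kcal/mol of each other are too close to call; otherwise the more negative one is named as the lower; the reaction energies compared come from the single level B3LYP-D3(BJ)/def2-SVP, for the gas phase; the zero-point-corrected energy of a molecule is its electronic energy together with what its harmonic vibrations hold at absolute zero.

In electronic energy the cyclopropyl member shows a reaction energy of -69.2 kcal/mol, the 2-thienyl member one of -64.1 kcal/mol, so that the cyclopropyl member lies 5.1 kcal/mol lower.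

Taken in the zero-point-corrected energy, the reaction energy is -63.7 kcal/mol in the cyclopropyl member's case and -58.9 kcal/mol in the 2-thienyl member's; the cyclopropyl member's reaction energy is the lower of the two, by 4.8 kcal/mol.

The 2-thienyl member's reaction energy less the cyclopropyl member's equals the energy of an exchange on paper, in which the 2-thienyl member's reaction runs forwards and the cyclopropyl member's backwards.

The shifts from electronic energy to the zero-point-corrected energy are +5.5 kcal/mol (the cyclopropyl member) and +5.2 kcal/mol (the 2-thienyl member); the difference was +5.1 kcal/mol and becomes +4.8 kcal/mol: a change of 0.3 kcal/mol.

For this class the count runs over 196 pairs, which draw on 175 reactions: by size, reaction energies shift by 5.2 kcal/mol in the median and differences change by 0.2 kcal/mol; eight in ten differences change by no more than 0.4 kcal/mol; a lower member is named in electronic energy in 136 pairs; in the zero-point-corrected energy that member stays lower in 130, gives way in none, and the call is too close in 6; that count includes this pair.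

For one more pair from the class, the difference in electronic energy is kept as the estimate in the zero-point-corrected energy, with 0.4 kcal/mol either way covering eight cases out of ten; of the 136 ranked pairs the ranking survives in 130; for a single reaction energy the median shift is 5.2 kcal/mol, two times the difference's 0.2 kcal/mol or more; the 0.4 kcal/mol reflects how the differences scatter, not how accurate the harmonic treatment is.

This pair's own difference changes by 0.3 kcal/mol between the two settings, within the rule's 0.4 kcal/mol; the ranking is the same both times: the cyclopropyl member lies lower in electronic energy and in the zero-point-corrected energy.

How often such an estimate holds was counted on some computed cases of the class; for further cases it may hold less often.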